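Two bonds have to be made in `C[N:6]=[N+:5]=[N-:7].CCC[C:3]#[C:9]C>>CCC[c:3]1[n:7][n:5][n:6](C)[c:9]1C`: N6-C9 and N7-C3. I read off the ends. N6 carries the methyl group, and N7 is the terminal nitrogen. C3 carries the propyl chain, and C9 carries the methyl group. N5 stays in the middle with its positive formal charge. The drawn product has a ring of five atoms: C3, N7, N5, N6 and C9. At the saddle point, the reacting atoms already form a ring of five atoms.

The step drawn here, read from left to right, is a 1,3-dipolar cycloaddition of an azide to an alkyne.

Now my questions. How high is the climb to that saddle point? Is it one number or several? What happens to it when I change the kind of energy? And when I change the level?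

I need a convention before I quote anything. Unless something else is named, barriers are counted from the separated molecules and given in electronic energy, in the gas phase, at ωB97M-V/def2-TZVP//B3LYP-D3(BJ)/def2-SVP. The calculation gives a 21.5 kcal/mol barrier at ωB97M-V/def2-TZVP//B3LYP-D3(BJ)/def2-SVP in the gas phase, in electronic energy, above the separated molecules. That is my starting point.

I move to the next kind of energy, with the saddle point unchanged. Zero-point energy goes in, and I write down a 22.2 kcal/mol barrier at ωB97M-V/def2-TZVP//B3LYP-D3(BJ)/def2-SVP in the gas phase, in electronic energy with zero-point energy, above the separated molecules. Enthalpy comes next, with a 21.7 kcal/mol barrier at ωB97M-V/def2-TZVP//B3LYP-D3(BJ)/def2-SVP in the gas phase, in enthalpy, above the separated molecules. Then free energy, where I note a 34.5 kcal/mol barrier at ωB97M-V/def2-TZVP//B3LYP-D3(BJ)/def2-SVP in the gas phase, in free energy (harmonic, 1 atm), above the separated molecules. I swap the treatment of the low modes and get a 34.9 kcal/mol barrier at ωB97M-V/def2-TZVP//B3LYP-D3(BJ)/def2-SVP in the gas phase, in free energy (low modes after Grimme, 1 atm), above the separated molecules.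

One more choice remains. The standard state is the reference concentration or pressure at which every species is counted in a free energy. I switch it and arrive at a 32.6 kcal/mol barrier at ωB97M-V/def2-TZVP//B3LYP-D3(BJ)/def2-SVP in the gas phase, in free energy (harmonic, 1 M), above the separated molecules. With the low modes after Grimme again, I arrive at a 33.0 kcal/mol barrier at ωB97M-V/def2-TZVP//B3LYP-D3(BJ)/def2-SVP in the gas phase, in free energy (low modes after Grimme, 1 M), above the separated molecules.

Now I go back to electronic energy, keep the geometries and change the level. The barrier in electronic energy above the separated molecules in the gas phase, always with the saddle point and the minima on both sides as optimised at B3LYP-D3(BJ)/def2-SVP, comes to 15.7 kcal/mol at B3LYP-D3(BJ)/def2-SVP, 24.5 kcal/mol at M06-2X/def2-TZVP, 21.3 kcal/mol at ωB97X-D/6-311+G(d,p) and 21.5 kcal/mol at ωB97M-V/def2-TZVP. I compare each against the geometry's own level. With B3LYP-D3(BJ)/def2-SVP as the reference, M06-2X/def2-TZVP//B3LYP-D3(BJ)/def2-SVP gives a barrier, counted from the separated molecules, that is 8.8 kcal/mol higher, in electronic energy in the gas phase. Likewise, with B3LYP-D3(BJ)/def2-SVP as the reference, ωB97X-D/6-311+G(d,p)//B3LYP-D3(BJ)/def2-SVP gives a barrier, counted from the separated molecules, that is 5.6 kcal/mol higher, in electronic energy in the gas phase.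

That leaves where the step leads. The step shows a -67.8 kcal/mol reaction energy at B3LYP-D3(BJ)/def2-SVP in the gas phase, in electronic energy, between the minima at the two ends of the path. It also shows a -69.8 kcal/mol reaction energy at ωB97M-V/def2-TZVP//B3LYP-D3(BJ)/def2-SVP in the gas phase, in electronic energy, between the minima at the two ends of the path.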